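Start with the drawing and with the groups on the atoms that react: `C=[C:6]1[O:5][CH2:4][C@@H:1]1C>>C=[C:6]=[CH:1]C.[O:5]=[CH2:4]`. The bonds that change in this step: a carbon-carbon bond breaks, a carbon-oxygen bond breaks, a carbon-carbon single bond becomes a double bond and a carbon-oxygen single bond becomes a double bond; the members of its class, steps that start from one molecule, drawn from two public data sets and recomputed here, share this pattern. Of a structure only the changing bonds, and which of them have an atom in common, decide on membership; 9 non-hydrogen atoms is the largest member's size.

What do you have on the left? One molecule, an oxetane: a ring of C1, C4, O5 and C6, with O5 as its one heteroatom. What sits on the ring carbons? C1 carries a methyl group and a hydrogen, and the drawing marks its configuration. C4 is a methylene carbon, with two hydrogens, bonded to O5. C6 carries no hydrogen; it bears an exocyclic methylene group through a double bond, and it is bonded to both C1 and O5.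

Which bonds change between which atoms? You can read that off the labels. C1-C4 breaks, and C6-O5 breaks, in the same step, and these two bonds have no atom in common. C1-C6 rises to a double bond. C4-O5 rises to a double bond. At the saddle point, C1, C4, O5 and C6 are the reacting atoms, in a ring of four atoms.

And what stands on the right? Two molecules where you had one: an allene, with C6 now bearing two double bonds, and formaldehyde, made of C4 and O5.

In this class one molecule passes through the saddle point; level, geometries and harmonic frequencies: B3LYP-D3(BJ)/def2-SVP; an ideal gas, 298.15 K, 1 atm; barriers count from the minimum at the reactant end of the path. To reach a free energy of activation the electronic barrier is corrected for zero-point energy, for thermal enthalpy and, through minus the temperature times its change, for entropy. A correction of -5.6 kcal/mol leads from this step's barrier of 79.1 kcal/mol in electronic energy to 73.5 kcal/mol in free energy. -1.7 kcal/mol is the entropy term by itself: translation and nearly all rotation of the single molecule carry through to the saddle point unchanged. Counted over 90 of the class's steps, the correction has a median of -3.5 kcal/mol; the middle four fifths reach from -4.6 kcal/mol to -2.7 kcal/mol; the step told here lies under that range. To estimate a further step of this class, take 3.5 kcal/mol off its electronic barrier and expect to be within 1.1 kcal/mol, as for at least four in five counted steps. Tried on this step: 79.1 kcal/mol with 3.5 kcal/mol taken off comes to 75.6 kcal/mol; the calculation gives 73.5 kcal/mol: 2.1 kcal/mol off, outside the margin.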